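Student: How high is the barrier when the cyano group in `C/C(O)=C(/C)NC#N` shifts from nitrogen to carbon, and what does the transition state look like?

Tutor: Let me begin with a forecaster who saw only the structures. The forecaster pictured the cyano group as a tight unit, bridging both termini in a compact arrangement. The forecaster reasoned that the nitrogen and the hydroxyl group push electron density toward the receiving carbon, so that this carbon should be well suited to accept the cyano carbon, but it was mistaken about the hydroxyl group, which sits on the receiving carbon and pushes π density toward the other alkene carbon. The forecaster thought that the methyl groups would bring the barrier down slightly. Even so, it reasoned that an unassisted shift through a four-centre geometry would be costly, since the forecaster judged the nitrogen-carbon bond to be a reasonably strong one. The forecaster expected both changing bonds to be stretched at the saddle point, with the forming one expected to be the longer of the two. To the forecaster the transition state should be balanced between the two sides, so it guessed central.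

Now the structures themselves, with labels: `C/[C:7](O)=[C:8](/C)[NH:2][C:3]#N>>[H]/[N:2]=[C:8](\C)[C@:7](C)(O)[C:3]#N`. In the reactant the cyano carbon C3 is bonded to N2, N2 is bonded to C8, and C8 is double-bonded to C7, which bears the hydroxyl group and a methyl group. In the product C3 is bonded to C7. Between the two pictures C7-C3 forms and N2-C3 breaks. N2-C8 rises to a double bond, and C7-C8 drops to a single bond. The reacting atoms C3, N2, C8 and C7 form a ring of four atoms at the transition state.

What does that ring look like? The calculation gives C7-C3 at 1.88 Å and N2-C3 at 1.48 Å at the transition state. To say how far each bond has changed we need a measure: charges are IAO charges and bond orders are Wiberg bond orders in the IAO basis, at B3LYP-D3(BJ)/def2-SVP on the data set's geometries. With that measure the calculation gives a C7-C3 bond order of 0.50 at the transition state and an N2-C3 bond order of 0.89. The backbone shows an N2-C8 bond order of 1.45 and a C7-C8 bond order of 1.15. On how far each has come: C7-C3 stands at 49% of its change in bond order, and N2-C3 stands at 19% of its change in bond order. On the two compared: C7-C3 is further along than N2-C3 at the transition state. For both at once, on average the two forming and breaking bonds stand at 34% of their change in bond order at the transition state.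

Now we come to your question about height, and a convention is needed: unless something else is named, an energy here is an electronic energy at B3LYP-D3/TZVP in the gas phase, and a barrier is counted from the reactant as the data set optimised it on its own. Bond orders and charges are ours, at B3LYP-D3(BJ)/def2-SVP on the geometries of the RGD1 data set; the energies are that set's own, at B3LYP-D3/TZVP; the set assigned the saddle point to this reaction with a trained classifier, and it reports no path followed from it at a DFT level. For the forward step the calculation gives a 59.2 kcal/mol barrier in electronic energy at B3LYP-D3/TZVP in the gas phase (above the reactant as the data set optimised it on its own). Between the two sides it gives a -4.7 kcal/mol reaction energy in electronic energy at B3LYP-D3/TZVP in the gas phase (between the molecules of the two sides, each as the data set optimised it on its own). For the way back it gives a reverse barrier in electronic energy at B3LYP-D3/TZVP in the gas phase (above the product as the data set optimised it on its own) that comes to 63.9 kcal/mol.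

That leaves the verdicts, item by item. On the barrier: the blind forecast of 38.0 kcal/mol for the barrier in electronic energy at B3LYP-D3/TZVP in the gas phase (above the reactant as the data set optimised it on its own) lies 21.2 kcal/mol under the calculated value. On the forming bond: the blind forecast of 2.15 Å for C7-C3 at the transition state is 0.27 Å longer than the calculated value. On the breaking bond: the forecast of 1.95 Å for N2-C3 is 0.47 Å longer than the calculated value. On the position of the transition state: the blind forecast that the transition state would be central does not hold: the saddle point is early.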